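The groups at the reacting atoms can be read off the drawing: `CCC(=O)[C:9](=[CH2:7])[CH2:2][O:8][S@@:5](C)=O>>CCC(=O)[C:9]([CH2:7][S:5](C)(=O)=[O:8])=[CH2:2]`.

As drawn, from left to right, this step is a [2,3] rearrangement of an allyl sulfinate to an allyl sulfone.

In the reactant, C9 is the inner carbon of a terminal alkene: it is doubly bonded to the methylene carbon C7, and it carries the carbonyl carbon of an ethyl ketone and the methylene carbon C2. C2 bears O8, the sulfinate oxygen that links it to S5. S5 carries a methyl group and a further oxygen, doubly bonded as drawn, and it is a stereocentre. The reacting atoms are C7, C9, C2, O8 and S5. C7-S5 forms and C2-O8 breaks. C9-C2 rises to a double bond, C7-C9 drops to a single bond, and O8-S5 rises to a double bond. At the saddle point these five atoms form a ring. In the product, a sulfone, C7 is a methylene carbon bearing S5, C2 is the terminal carbon of the new alkene, and S5 bears the methyl group and two doubly bonded oxygens, O8 among them.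

B3LYP-D3(BJ)/def2-SVP, gas phase, for energies, geometries and harmonic frequencies alike; in this class one molecule passes through the saddle point, and both barriers count from the reactant at its lowest located minimum. Vibrations keep half a quantum each even at absolute zero: the zero-point energy; its change on the way to the saddle point goes into the barrier. The electronic barrier of this step, 34.1 kcal/mol, becomes 33.1 kcal/mol with zero-point energy: the correction amounts to -1.0 kcal/mol. 98 steps of the class are counted: their median correction is -1.2 kcal/mol, and four of five run from -1.5 kcal/mol to -0.9 kcal/mol; this step's correction lies inside that range. With only the electronic barrier of a further step in hand: take off 1.2 kcal/mol, keep 0.3 kcal/mol as margin; at least four of five counted steps lay inside. 34.1 kcal/mol less 1.2 kcal/mol leaves 32.9 kcal/mol; computed: 33.1 kcal/mol; the gap, 0.2 kcal/mol, lies inside the margin.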